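The bonds to be made and broken, named by their atom labels, can be read from the reaction as drawn: `CC[C:1]#[N+:6][N-:8]C.N#C[C:4]#[C:5]C#N>>CC[c:1]1[n:6][n:8](C)[c:5](C#N)[c:4]1C#N`. The step drawn here, read from left to right, is a 1,3-dipolar cycloaddition of a nitrile imine to an alkyne. Two bonds form, C1-C4 and N8-C5, and no bond breaks. The nitrile imine, `CC[C:1]#[N+:6][N-:8]C`, offers a chain of three reacting atoms: C1, N6 and N8. C1 carries an ethyl group and is joined to N6 by a triple bond. N6 carries the formal positive charge and has no substituent; its second neighbour is N8. N8 carries the formal negative charge and a methyl group. The two ends of this chain are different atoms, a carbon and a nitrogen. The alkyne, `N#C[C:4]#[C:5]C#N`, brings two reacting atoms, C4 and C5, joined by a triple bond, and each of them carries one cyano group. Neither carbon has a hydrogen on it. The two ends of the alkyne are alike as drawn, so either of its carbons can play the part of C4 and the drawn product is the same. What is new in the product is a five-membered ring with two neighbouring nitrogens, closed by the two new bonds. In that ring C1 bears the ethyl group, N8 bears the methyl group, and C4 and C5 each keep their cyano group. The drawn product carries no formal charges, and the triple bonds C1-N6 and C4-C5 of the two reactants are now ring bonds.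

Electronic energies in the gas phase, barriers from the complex of the two partners; both levels on geometries from B3LYP-D3(BJ)/def2-SVP. The two molecules first bind to a complex that lies 4.1 kcal/mol below them at B3LYP/def2-SVP; from the separated molecules the saddle point stands at 0.1 kcal/mol: the barriers here count from the complex, where the climb starts. The depth of the complex is no sharp number here: in a double-zeta basis close partners borrow each other's basis functions, and that lowers both the complex and the transition state by a few kcal/mol against the separated molecules. This step's barrier reads 4.2 kcal/mol at B3LYP/def2-SVP and 2.6 kcal/mol at B3LYP-D3(BJ)/def2-SVP, a move by -1.6 kcal/mol. In its class, 153 steps computed alike, the same change comes to -1.9 kcal/mol in the median and to between -2.8 kcal/mol and -0.7 kcal/mol in eight of ten: this step lies inside that span. The barrier at B3LYP/def2-SVP with the class's median added came within 1.2 kcal/mol of the barrier at B3LYP-D3(BJ)/def2-SVP in eight of ten or more of these steps: allow for as much on a next step of the class. For this step too the sum came within the allowance: 2.3 kcal/mol, 0.3 kcal/mol from its barrier at B3LYP-D3(BJ)/def2-SVP; with nothing added the two barriers lie 1.6 kcal/mol apart; this step is one of the 153 steps counted.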